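The bonds to be made and broken can be read off the atom labels of this scheme: `COC(=O)[C:8](S(C)(=O)=O)=[N+:4]=[N-:6].c1coc(C[C:3]#[CH:1])n1>>COC(=O)[C@@:8]1(S(C)(=O)=O)[N:4]=[N:6][CH:1]=[C:3]1Cc1ncco1`. The step drawn here, read from left to right, is a 1,3-dipolar cycloaddition of a diazo compound to an alkyne. Two bonds form, C8-C3 and N6-C1, and no bond breaks outright. The diazo compound carries two groups on C8, a methyl ester and a methylsulfonyl group, and C8 has no hydrogen of its own. Its three-atom chain runs from C8 through N4 to N6, with a formal positive charge on N4 and a formal negative charge on N6. The alkyne is a terminal one: C1 carries the hydrogen, and C3 carries a methylene group. That methylene group links C3 to an oxazole, a five-membered ring, at the ring carbon that stands between the oxygen and the nitrogen. As drawn, C3, the carbon with the methylene group, bonds to C8, and C1, the carbon with the hydrogen, bonds to N6. C8-N4 drops to a single bond. C3-C1 is a triple bond in the alkyne and a double bond in the product. The product `COC(=O)[C@@:8]1(S(C)(=O)=O)[N:4]=[N:6][CH:1]=[C:3]1Cc1ncco1` has a new five-membered ring of C8, N4, N6, C1 and C3, and it carries no formal charges. In that ring, N4 and N6 are joined by a double bond. C8 is drawn as a stereocentre with one configuration, bearing the ester and the methylsulfonyl group. The barriers told here are electronic energies, all at B3LYP-D3(BJ)/def2-SVP; the zero of every barrier is the separated molecules; every structure stays as optimised in the gas phase; a solvent model changes the energy alone. From the gas phase to a conductor-like polarizable continuum model of toluene this step's barrier goes from 13.9 kcal/mol to 16.0 kcal/mol; the shift with the change of medium is +2.1 kcal/mol. With 739 steps of this class counted, the median of the shifts is +1.0 kcal/mol, and +0.1 kcal/mol to +1.7 kcal/mol is the span of eight in ten; this step belongs to those counted and lies above that span. With a further step of the class in view, its barrier in the gas phase plus 1.0 kcal/mol stands for the one in the conductor-like model of toluene, in most cases within 0.9 kcal/mol, the farthest that the span runs from its median; the margin is on the shift alone, not on how true the continuum model is; at 0.9 kcal/mol the margin is over half of the median's 1.0 kcal/mol: the rule says which way the barrier shifts rather than how far. Taking this step as the case, 13.9 kcal/mol plus 1.0 kcal/mol is 14.9 kcal/mol; computed in the conductor-like model of toluene, the barrier is 16.0 kcal/mol, so that 1.1 kcal/mol lies between the two, outside the margin; with nothing added the gap would be 2.1 kcal/mol.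

How often such an estimate holds was counted on some computed cases of the class; for further cases it may hold less often.

This step's gas-phase barrier is better taken from ωB97M-V/def2-TZVP, which on the same geometries gives 22.7 kcal/mol.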